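Which groups sit on the reacting atoms in `CC(C)(C)O[CH2:2][C:3](=O)[N:7]=[N+:9]=[N-:4]>>CC(C)(C)O[CH2:2][N:7]=[C:3]=O.[N:9]#[N:4]`? C2 is a methylene carbon, bonded to the oxygen of a tert-butoxy group and to C3. C3 is a carbonyl carbon, and its other neighbour is N7, the inner nitrogen of an azide group, in the chain N7, N9, N4. N9 carries the formal positive charge and N4 the formal negative charge.

As drawn, from left to right, this step is a Curtius rearrangement.

What are the molecules on the two sides? The left side is one molecule, the acyl azide `CC(C)(C)OCC(=O)N=[N+]=[N-]`. The right side is two molecules: the isocyanate `CC(C)(C)OCN=C=O` and dinitrogen `N#N`.

Which bonds are new and which are gone? One bond forms: C2-N7, which joins the methylene carbon to the nitrogen. Two bonds break: C2-C3, which held the methylene carbon on the carbonyl carbon, and N7-N9, which held the two outer nitrogens of the azide on N7.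

How do the bonds between the remaining partners stand? C3-N7, drawn single in the azide, rises to a double bond, and C3 stands between N7 and its oxygen with a double bond to each. N9-N4, drawn double in the azide, is a triple bond in dinitrogen, and the right side carries no formal charges.

The geometries come from B3LYP-D3(BJ)/def2-SVP and stay the same at both levels; reaction energies are differences between the separate, relaxed molecules of the two sides; electronic energies in the gas phase are used throughout.

From B3LYP/def2-SVP to B3LYP-D3(BJ)/def2-SVP this step's reaction energy goes from -50.5 kcal/mol to -48.1 kcal/mol: a shift of +2.4 kcal/mol.

Among the 224 steps counted for this class, the median shift is +3.2 kcal/mol and eight of ten fall between +2.4 kcal/mol and +3.8 kcal/mol; this step is among those counted and lies at the lower end of that span.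

With a further step of this class in hand, add 3.2 kcal/mol to its reaction energy at B3LYP/def2-SVP to estimate the one at B3LYP-D3(BJ)/def2-SVP, usually to within 0.8 kcal/mol, as far as that span reaches from the median; the margin tells how well the one level can stand in for the other in this class, not how accurate either is.

Applied to this step, the rule turns -50.5 kcal/mol into -47.3 kcal/mol (plus 3.2 kcal/mol); the value computed at B3LYP-D3(BJ)/def2-SVP is -48.1 kcal/mol; the two values lie 0.8 kcal/mol apart, inside the margin.

How often such an estimate holds was counted on some computed cases of the class; for further cases it may hold less often.

B3LYP-D3(BJ)/def2-SVP puts this step's reaction energy too high: on the same geometries ωB97M-V/def2-TZVP gives -57.6 kcal/mol.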